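Start with the bonds in `C[C:9](=[CH2:7])[N-:5][N+:4]#[C:3]C>>C[C:9]1=[N:5][N:4]=[C:3](C)[CH2:7]1`: C3-C7 is the one bond that has to form, and no bond has to break outright. What else has to change in the drawing? N5-C9 rises to a double bond. C9-C7 drops to a single bond. C3-N4 is drawn triple on the left and double on the right. N5-N4 is drawn single on both sides, but keep an eye on it anyway.

Now look at what sits on the reacting atoms. C3 and C9 each carry a methyl group, and C7 is a methylene end. N5 bears the formal negative charge, and N4 bears the formal positive charge. The drawn product `CC1=NN=C(C)C1` has a five-membered ring with two adjacent nitrogen atoms.

As drawn, from left to right, this step is a 1,5-electrocyclisation of an N-vinyl nitrile imine.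

That leaves you with several open questions. How close are C3 and C7 at the saddle point? How far have the other bonds moved by then? How high is the climb, and where does the step end?

Before we take these in turn, you need one convention. Charges are IAO charges and bond orders are Wiberg bond orders in the IAO basis, at B3LYP-D3(BJ)/def2-SVP.

The optimised saddle point has a C3-C7 distance of 2.42 Å at the transition state, against a C3-C7 distance of 1.51 Å at the product end of the path. Back at the transition state, you find a C3-C7 bond order of 0.33 at the transition state, and C3-C7 has covered 26% of the way to its product bond order.

What about the rest of the ring? The saddle point shows an N5-C9 bond order of 1.33 and an N5-N4 bond order of 1.32. Beside them stand a C3-N4 bond order of 2.07 and a C9-C7 bond order of 1.52.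

Does charge shift at the two carbons that join? For C3, compare 0.00 e on C3 at the reactant end of the path with 0.07 e on C3 at the transition state. For C7, compare -0.39 e on C7 at the reactant end of the path with -0.39 e on C7 at the transition state.

So where between reactant and product are we? This is an early transition state, and along the path the bonds change in one stage.

Now for the height of the climb, and here is the energy convention. Energies are given in electronic energy at PBE0-D3(BJ)/def2-SVP//B3LYP-D3(BJ)/def2-SVP in the gas phase, unless something else is named, and a barrier is counted from the minimum at the reactant end of the path. The calculation gives a 17.6 kcal/mol barrier in electronic energy above the minimum at the reactant end of the path at PBE0-D3(BJ)/def2-SVP//B3LYP-D3(BJ)/def2-SVP in the gas phase.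

What happens if you surround the molecule with a continuum? Going from the gas phase to the SMD (solvation model based on density) continuum model of acetonitrile at B3LYP-D3(BJ)/def2-SVP, in electronic energy, moves the barrier, counted from the reactant at its lowest located minimum, by 0.7 kcal/mol, which counts as about the same.

And where does the path finish? The closed ring ends the step with a reaction energy in electronic energy between the minima at the two ends of the path at PBE0-D3(BJ)/def2-SVP//B3LYP-D3(BJ)/def2-SVP in the gas phase that comes to -44.9 kcal/mol.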